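Start with what is drawn, the groups on and next to the reacting atoms: `C[N+:6](C)([C@H:5](C=O)[CH3:7])[O-:4]>>O=C[CH:5]=[CH2:7].C[N:6](C)[OH:4]`. As drawn, from left to right, this step is a Cope elimination. On the left stands one molecule, an amine oxide. N6 carries a formal positive charge, two methyl groups, C5 and O4, and O4 carries a formal negative charge. C5 is a stereocentre bearing one hydrogen, an aldehyde group, N6 and C7. C7 is a methyl carbon, and H7 is one of its three hydrogens. On the right stand two neutral molecules. One is acrolein, an aldehyde with C7 as its methylene end. The other is dimethylhydroxylamine, with N6 bonded to two methyl groups and O4. H7 passes from C7 to O4: H7-O4 is the new bond, and H7-C7 is lost. C5-N6 breaks, which parts the two molecules. C7-C5 rises to a double bond.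

Reaction energies are differences between the separate, relaxed molecules of the two sides; both levels are run on one set of geometries, from B3LYP-D3(BJ)/def2-SVP; electronic energies in the gas phase are used throughout. This step's reaction energy is 3.5 kcal/mol at B3LYP-D3(BJ)/def2-SVP and 1.0 kcal/mol at B3LYP-D3(BJ)/def2-TZVP: a shift of -2.5 kcal/mol. Over 61 counted steps of this class, the median shift is -3.0 kcal/mol, with eight of ten between -4.3 kcal/mol and -2.0 kcal/mol; this step is among those counted and lies inside that span. Given a further step of the class, its reaction energy at B3LYP-D3(BJ)/def2-SVP less 3.0 kcal/mol stands for the one at B3LYP-D3(BJ)/def2-TZVP; 1.3 kcal/mol is the margin, as far as that span reaches from the median; that margin is on the change of level alone. This step by the rule: 3.5 kcal/mol less 3.0 kcal/mol comes to 0.5 kcal/mol; at B3LYP-D3(BJ)/def2-TZVP the calculation gives 1.0 kcal/mol; the difference, 0.5 kcal/mol, is inside the margin.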